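`[NH:7]([C:3](=[O:2])[c:5]1c(Cl)cccc1)[c:4]1cnn(C)[c:1]1C(=O)NCCC`

Around the moving part: C3 carries O2 and a benzene ring through C5, with chlorine on the ring atom beside C5, while N7 carries H7 and the pyrazole carbon C4. Next to C4 on that ring, C1 bears an amide with a propyl group on its nitrogen, and one ring nitrogen bears a methyl group.

`[NH:7]([C:3](=[O:2])[c:5]1c(Cl)cccc1)[c:4]1cnn(C)[c:1]1C(=O)NCCC`

The bond to watch is C3-N7. The step is a turn about the bond from carbon to nitrogen of an N-aryl amide. All the numbers further down have one origin. The energies and structures were taken from the neural network potential OrbMol v2.

A blind forecast came first; the forecaster had the kind of step, the drawing and a short note on the start, and no number. It took the start as the usual secondary amide arrangement, with C4 on the side of O2, and thought H7 could lean toward the oxygen of the neighbouring amide on C1 to close a hydrogen-bonded ring. At the saddle it pictured the carbonyl plane standing roughly perpendicular to the nitrogen substituents, with the lone pair on N7 losing its overlap with C3 and N7 going pyramidal. The electron-rich pyrazole competed only modestly for that lone pair, it reasoned, which pulled the barrier somewhat below that of a simple alkyl amide. Against that, the chlorophenyl ring, turned out of the carbonyl plane, gave little to C3, and a partly weakened hydrogen bond added a little back. For the end it placed the two rings on the same side with worse dipoles, softened by some twisting, possible face-to-edge ring contact and a hydrogen bond kept after the pyrazole reoriented, and it judged that state uphill. It also saw the axis stretching toward a single bond at the saddle.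

Time to compare, energies first, with each verdict beside the quantity it judges. Energies are gas-phase electronic energy, counted from the starting minimum, where nothing else is named. The step has to cross a barrier of 17.8 kcal/mol in electronic energy. The path began from a single starting conformer. The guess for the barrier in electronic energy, 18.0 kcal/mol, proved 0.2 kcal/mol too high. The same profile also carries a return barrier of 16.5 kcal/mol in electronic energy. With vibrational terms added, the forward step carries a free energy barrier of 17.6 kcal/mol at 298 K and one atmosphere (Grimme's treatment of low modes).

Then the end of the path. The second minimum sits 1.3 kcal/mol above the first in electronic energy. The guess for end minus start in electronic energy, 4.0 kcal/mol, ended up 2.7 kcal/mol too high. In free energy at 298 K the end lies at 1.4 kcal/mol against the start.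

Next comes the axis itself. C3-N7 passes from 1.36 Å in the first minimum to 1.45 Å in the transition structure and to 1.37 Å in the second minimum. The guess for the axis at the saddle point, 1.44 Å, ended up 0.01 Å too short. In the first minimum the sum of the three bond angles at N7 is 360°, at the transition state about 335°, in the second minimum 358°. At the transition state C3-O2 comes to 1.20 Å; it is 1.21 Å in the first minimum and 1.21 Å in the second minimum. C3-C5 is 1.51 Å in the first minimum, 1.49 Å at the transition state and 1.50 Å in the second minimum.

Two torsions follow the turn. The torsion angle O2-C3-N7-H7 is about 180° in the first minimum, 62° at the saddle point and about -15° in the second minimum. At the transition state the torsion O2-C3-N7-C4 comes to -62°; it is about 5° in the first minimum and about 180° in the second minimum. Read together, they give the swap of neighbours. The side of O2 is held by C4 in the first minimum and by H7 in the second minimum. At the transition state C4 and H7 straddle the carbonyl plane and lean toward O2.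

The rings join in. C4-N7 turns as well on the way. The twist about C4-N7 (zero when flat) goes from about 10° in the first minimum to about 50° at the saddle point and to about 45° in the second minimum. C3-C5 turns as well on the way.

Worth writing down what stands behind those numbers. OrbMol v2 aims to copy ωB97M-V in def2-TZVPD. One last note for the margin concerns the path itself. Only one of the two paths over the top was computed.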